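Student: When these two molecules join into a ring, where on the path does the barrier top out, and how do the two new bonds come along?

Tutor: Let us begin with what the drawings show. One reactant is `N#C[C:9]#[N+:6][O-:5]`. Its reacting atoms are C9, N6 and O5 in a row. C9 carries a cyano group and is drawn with a triple bond to N6; N6 bears a formal positive charge and O5 a formal negative one. The other reactant is `CC[C:2](C=O)=[CH2:3]`. Its reacting atoms are C2 and C3, joined by a double bond. C2 carries an ethyl group and an aldehyde group, while C3 is a plain methylene end with nothing but hydrogens on it.

Now look at the product, `CC[C@@:2]1(C=O)[C:9](C#N)=[N:6][O:5][CH2:3]1`. It holds a ring of five atoms as drawn, made of C2, C9, N6, O5 and C3. To get there, two bonds form. C9-C2 is a new bond between the carbon that has the cyano group and the carbon that has the ethyl and aldehyde groups. O5-C3 is a new bond between the oxygen and the methylene end. Alongside them, C9-N6 drops to a double bond and C2-C3 drops to a single bond. C2 ends up with four different carbon neighbours, so it becomes a stereocentre.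

That leaves your questions open. How high is the climb? Where on the path does its top lie? How far along is each of the two new bonds there? To answer them we walk the path from the reactant end, and we need two conventions. On energies: unless something else is named, an energy here is an electronic energy at B3LYP-D3(BJ)/def2-SVP in the gas phase, and a barrier is counted from the complex of the two partners. On the bonds: the charges are IAO charges and the bond orders are of Wiberg's kind, in the IAO basis.

Start near the reactant end and look at the two gaps that have to close, from C9 to C2 and from O5 to C3. In the calculation, 4% into the stretch of the path in which the bonds change, the electronic energy at B3LYP-D3(BJ)/def2-SVP in the gas phase stands at 9.7 kcal/mol above the complex of the two partners; C9-C2 is 2.60 Å long (bond order 0.05), O5-C3 is 2.49 Å long (0.07).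

Next, the top of the climb. On its place, the transition state comes at 33% of the stretch of the path in which the bonds change. Judged by how far the bond changes have come, the transition state is early. On your question about the two new bonds, at the transition state, O5-C3 and C9-C2 are about equally far along. The reacting atoms form a ring of five atoms at this saddle point, and the aldehyde's carbonyl group is s-cis to the reacting C2-C3 double bond.

Now move past the top and look at the same two contacts again, with their lengths and bond orders side by side. The computed path shows that 48% into the stretch of the path in which the bonds change, the electronic energy at B3LYP-D3(BJ)/def2-SVP in the gas phase stands at 12.7 kcal/mol above the complex of the two partners; C9-C2 is 2.11 Å long (bond order 0.43), O5-C3 is 2.09 Å long (0.42).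

You may also ask whether the path pauses anywhere on the way to the ring. Here the path has a single stage.

What remains is the height itself. The saddle point stands for a 15.2 kcal/mol barrier in electronic energy above the complex of the two partners at B3LYP-D3(BJ)/def2-SVP in the gas phase. A second energy evaluated on the same geometry yields a 17.3 kcal/mol barrier in electronic energy above the complex of the two partners at ωB97M-V/def2-TZVP//B3LYP-D3(BJ)/def2-SVP in the gas phase.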